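Student: How does the formyl group get from the ring nitrogen to the carbon next to it, and what does the trip cost?

Tutor: Let us begin at the reactant end of the path, with every bond still as drawn. The reactant is `Cc1c[o+][c-:1][n:8]1[CH:6]=O`. It is a five-membered ring that holds an oxygen with a formal positive charge, a carbon C1 with a formal negative charge, and the nitrogen N8. C1 stands between that oxygen and N8. The formyl carbon C6 hangs on N8, and a methyl group sits on the ring carbon on the other side of N8. The product is `Cc1co[c:1]([CH:6]=O)[n:8]1`, with the same ring and the same methyl group, the formal charges gone, and the formyl group now on C1.

Reading the two drawings side by side, two bonds change. C1-C6 forms. C6-N8 breaks. C1 and N8 are neighbours in the ring and stay bonded, so C6 moves from one atom to the adjacent one, and at the transition state the reacting atoms C1, C6 and N8 make a ring of three atoms.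

That leaves several open questions. Where on the path does the transition state lie? What do the two bonds to C6 look like there? Do they change one after the other or as a pair? How high is the barrier?

Two conventions are needed for what comes next. On the bonds, by bond order is meant the Wiberg bond order in the IAO basis, by charge the IAO charge. On the energies, the level is B3LYP-D3(BJ)/def2-SVP in the gas phase and the energies are given in electronic energy, unless something else is named; a barrier is counted from the minimum at the reactant end of the path.

Now walk along the path and keep your eye on C6, which has a bonding partner on either side. Look at both of its contacts at the top of the profile: 50% into the stretch of the path in which the bonds change, the electronic energy at B3LYP-D3(BJ)/def2-SVP in the gas phase stands at 34.8 kcal/mol above the minimum at the reactant end of the path; C1-C6 is 1.79 Å long (bond order 0.52), C6-N8 is 1.66 Å long (0.58). As for where the saddle point is, the transition state lies at 50% of the stretch of the path in which the bonds change.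

The question of sequence has its own answer from the calculation: along the path C1-C6 and C6-N8 change together.

The height of the top is the cost you asked about. The path's own profile has a barrier of 34.8 kcal/mol in electronic energy above the minimum at the reactant end of the path at B3LYP-D3(BJ)/def2-SVP in the gas phase. A single-point energy on the same geometries yields a barrier of 34.7 kcal/mol in electronic energy above the minimum at the reactant end of the path at ωB97M-V/def2-TZVP//B3LYP-D3(BJ)/def2-SVP in the gas phase.

What remains is the product end. There the thing to inspect is again C6, namely what has become of its link to N8 and of its link to C1, and where the energy stands: 99% into the stretch of the path in which the bonds change, the electronic energy at B3LYP-D3(BJ)/def2-SVP in the gas phase stands at 0.0 kcal/mol above the minimum at the reactant end of the path; C1-C6 is 1.51 Å long (bond order 0.95), C6-N8 is 2.28 Å long (0.05).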